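Read the drawing before believing anything: `C/[CH:6]=[N:4]\[NH2:1].C[C:2](C)=[NH:8]>>[H]/[N:1]=[N:4]/[CH:6](C)[C:2](C)(C)[NH2:8]`. A methyl group and one hydrogen sit on C6, and C6 carries a double bond to N4. N4 is joined to N1, and N1 bears H1 and one further hydrogen. In the other partner two methyl groups sit on C2, and C2 carries a double bond to N8, which bears one hydrogen.

Which bonds must change? C2-C6 forms, N8-H1 forms and N1-H1 breaks. C2-N8 drops to a single bond, C6-N4 drops to a single bond, and N1-N4 rises to a double bond. The six atoms N1, N4, C6, C2, N8 and H1 make up the ring of the transition state.

The forecaster reasoned that the lone pair on N1 would make C6 nucleophilic, and that C2 would be a weak electrophile. It reasoned that the methyl groups on C2 and C6 would count against the new bond. The forecaster expected the new carbon-carbon bond and the nitrogen-nitrogen double bond to offset this. It expected the cyclic array to keep the proton transfer cheap. The forecaster reasoned that N8 would turn basic enough to take H1 only as C6 donated into C2. It expected C2-C6 to change before N1-H1. It expected one saddle and no intermediate on the path. The forecaster judged that the transition state would lie around the middle of the path.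

For the numbers that come, barriers are counted from the complex of the two partners; unless something else is named they are given in electronic energy, in the gas phase, at B3LYP-D3(BJ)/def2-SVP. Likewise, charges are IAO charges and bond orders are Wiberg bond orders in the IAO basis.

Where do C2-C6, N8-H1 and N1-H1 stand on the way up? At 26% of the stretch of the path in which the bonds change the electronic energy at B3LYP-D3(BJ)/def2-SVP in the gas phase is 18.2 kcal/mol above the complex of the two partners, with C2-C6 at 2.48 Å (bond order 0.10), N8-H1 at 1.54 Å (0.20), N1-H1 at 1.07 Å (0.71).

Where is the saddle point? The transition state comes at 38% of the stretch of the path in which the bonds change. The blind forecast that the transition state would be central holds: judged by how far the bond changes have come, the transition state is central.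

And how tall is it? The calculation arrives at a barrier in electronic energy above the complex of the two partners at B3LYP-D3(BJ)/def2-SVP in the gas phase that comes to 26.7 kcal/mol. Beside it stands a barrier in electronic energy above the complex of the two partners at ωB97M-V/def2-TZVP//B3LYP-D3(BJ)/def2-SVP in the gas phase that comes to 32.3 kcal/mol. For the height, the blind forecast of 31.0 kcal/mol for the barrier in electronic energy above the complex of the two partners at B3LYP-D3(BJ)/def2-SVP in the gas phase came out 4.3 kcal/mol too high.

What of C2-C6 at that saddle? At the transition state, C2-C6 is less advanced than N8-H1.

Do the bonds change together or one after the other? The blind forecast that C2-C6 would change before N1-H1 along the path does not hold: along the path C2-C6 lags behind N1-H1. Take the two bonds to H1: along the path N1-H1 and N8-H1 change together. C2-C6 reaches half of its change at 59% of the stretch of the path in which the bonds change, and N1-H1 reaches half of its change at 35% of that stretch.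

Is there any break in the path? The blind forecast that the path would run in one stage holds: the path has a single stage.

Where do C2-C6, N8-H1 and N1-H1 stand beyond the saddle? At 50% of the stretch of the path in which the bonds change the electronic energy at B3LYP-D3(BJ)/def2-SVP in the gas phase is 25.2 kcal/mol above the complex of the two partners, with C2-C6 at 2.31 Å (bond order 0.38), N8-H1 at 1.06 Å (0.74), N1-H1 at 1.68 Å (0.16).

The point at 50% of that stretch is not the path's end: its energy stands 25.6 kcal/mol above the minimum at the product end of the path. The calculation closes with a -0.4 kcal/mol reaction energy in electronic energy between the minima at the two ends of the path at B3LYP-D3(BJ)/def2-SVP in the gas phase.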